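In `FC(F)(F)[C:5]([CH:4]=[CH2:3])=[CH2:9].O=C1OCC[C:2]1=[CH2:7]>>O=C1OCC[C@:2]12[CH2:9][C:5](C(F)(F)F)=[CH:4][CH2:3][CH2:7]2` the bonds to make are C3-C7 and C9-C2, each joining an end carbon of the diene to one end of a double bond in the dienophile, and no bond has to break outright. The diene is an open chain running C3, C4, C5, C9, drawn with a double bond at each end. C3 and C9 are methylene ends, C4 bears one hydrogen, and C5 bears a trifluoromethyl group. The dienophile is a cyclic ester whose five-membered ring holds four carbons and one oxygen. C2 is a ring carbon, bonded on one side to the carbonyl carbon and on the other to a ring methylene, and it carries C7 outside the ring as a methylene end through a double bond. As the new bonds form, C3-C4, C5-C9 and C7-C2 each drop to a single bond, and C4-C5 rises to a double bond. The path taken is exo: the carbonyl group next to C2 points away from C4 and C5. The product has a new six-membered ring. C3, C7 and C9 are ring methylene carbons in it, and C2 bears four carbons and stands in both rings.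

The numbers of 50 reactions of our own computing, each, as drawn, a Diels-Alder reaction, stand together on a card (a summary in numbers, counted over reactions of one class) of this reaction's class; they all pair itaconic anhydride or a monosubstituted alkene with a 1-substituted or 2-substituted open-chain diene, or a 1,1-disubstituted alkene with a 2-substituted one; for each the path counted is the one that puts the dienophile's carbonyl group on its double bond exo (away from the diene's inner carbons) and places the carbon that bears it 1,3 to the diene's substituted carbon on the new ring. A barrier counts from the separated molecules; all energies are electronic, at ωB97M-V/def2-TZVP//B3LYP-D3(BJ)/def2-SVP in the gas phase. On the card the middle eight tenths of the barriers run from 15.3 kcal/mol to 22.0 kcal/mol, around a median of 16.7 kcal/mol. The card checks itself: one member is left out and estimated by the median of the rest, and so each in turn; the mean miss is 2.0 kcal/mol, and for 72% of the members the estimate comes within two kcal/mol. The card's estimate for this reaction, made without it, comes to 16.7 kcal/mol. This reaction's own calculation finds a barrier of 14.8 kcal/mol. This reaction's barrier falls under the lower end of the span of eight of ten of the card's barriers. The estimate came out 1.9 kcal/mol too high, a miss about as large as the card's mean error of 2.0 kcal/mol. Of the two forming bonds the card counts, in each reaction, the shorter and the longer; at the saddle point, the card has the shorter forming bond (C3-C7 here) between 2.05 Å and 2.13 Å in eight of ten reactions and estimates 2.10 Å; calculated: 2.13 Å; the card has the longer forming bond (C9-C2 here) between 2.39 Å and 2.50 Å in eight of ten reactions and estimates 2.46 Å; calculated: 2.43 Å.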